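How high is the climb when this azide loses dinitrogen and rearranges, and how far have the bonds come at the top?

Start with what a forecaster could see, and what stayed hidden from it. The reactant is `[N-:2]=[N+:3]=[N:6][C:9](=O)[CH2:1]C1CCCC1`. The forecaster had this structure, the products, the level, the medium and the list of bonds that change. It had no energy, no length, no bond order and no charge from the calculation.

Read the drawing first. C9 carries the carbonyl oxygen and is bonded to both C1 and N6. N6, N3 and N2 make up the azide chain. C1 is a methylene carbon, and it bears the cyclopentyl group. The whole change is `O=[C:9]([N:6]=[N+:3]=[N-:2])[CH2:1]C1CCCC1>>[N:2]#[N:3].O=[C:9]=[N:6][CH2:1]C1CCCC1`. C1-N6 forms, and C1-C9 and N6-N3 break. C9-N6 rises to a double bond, and N3-N2 to a triple bond. N3 and N2 leave as dinitrogen, and the rest of the molecule is the isocyanate `O=C=NCC1CCCC1`.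

As drawn, from left to right, this step is a Curtius rearrangement.

The forecaster reasoned from the migrating carbon. It judged C1 to be a primary alkyl carbon, one that should migrate less readily than a more substituted or aryl group. The forecaster expected the loss of dinitrogen and the new isocyanate to supply a strong driving force. The forecaster guessed a single figure for the barrier from these two thoughts. At the transition state C1-C9 should be stretched but still unbroken. C1-N6 should be forming but still long, and the forecaster guessed a length for each of the two. The forecaster thought the energy released should pull the transition state toward the reactant side. It argued that the heavy atoms would still have to move a long way. The forecaster concluded that the transition state would be central.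

Now to the calculation, where energies are given in electronic energy at B3LYP-D3(BJ)/def2-TZVP//B3LYP-D3(BJ)/def2-SVP in the gas phase, unless something else is named, and a barrier is counted from the minimum at the reactant end of the path. For the climb itself, the calculation finds a barrier in electronic energy above the minimum at the reactant end of the path at B3LYP-D3(BJ)/def2-TZVP//B3LYP-D3(BJ)/def2-SVP in the gas phase that comes to 29.9 kcal/mol. The blind forecast of 27.0 kcal/mol for the barrier in electronic energy above the minimum at the reactant end of the path at B3LYP-D3(BJ)/def2-TZVP//B3LYP-D3(BJ)/def2-SVP in the gas phase came out 2.9 kcal/mol too low. For the whole step there is a reaction energy in electronic energy between the minima at the two ends of the path at B3LYP-D3(BJ)/def2-TZVP//B3LYP-D3(BJ)/def2-SVP in the gas phase that comes to -49.9 kcal/mol.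

Next, the top of the climb. The saddle point has a single imaginary frequency of 539i cm-1. Of the stretching of the three forming and breaking bonds in the imaginary mode, N6-N3 makes up 74%.

Take the forming bond, which ends with C1-N6 at 1.44 Å at the product end of the path, against C1-N6 at 2.19 Å at the transition state. The forecast of 2.05 Å for C1-N6 came out 0.14 Å too short, which counts as a hit.

The breaking carbon-carbon bond starts from C1-C9 at 1.51 Å at the reactant end of the path and stands at C1-C9 at 1.59 Å at the transition state. The forecast of 1.95 Å for C1-C9 came out 0.36 Å too long.

The remaining bond, the one to the leaving nitrogen, starts from N6-N3 at 1.24 Å at the reactant end of the path and reaches N6-N3 at 1.81 Å at the transition state.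

How far have these bonds come in electronic terms? To answer that, note that the bond orders are of Wiberg's kind, in the IAO basis and the charges are IAO charges, at B3LYP-D3(BJ)/def2-SVP. The optimised structure shows a C1-N6 bond order of 0.16 at the transition state and a C1-C9 bond order of 0.78, alongside an N6-N3 bond order of 0.47. The two bonds that stay in place show a C9-N6 bond order of 1.45 and an N3-N2 bond order of 2.88.

The atom that goes off in the dinitrogen gives a view of the same motion, with N3 with a charge of 0.36 e at the reactant end of the path, against N3 with a charge of 0.14 e at the transition state.

As for the course of the step, along the path the bonds change in one stage. Along the path N6-N3 changes before C1-N6, and along the path C1-C9 lags behind N6-N3.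

In terms of progress, N6-N3 stands at 68% of its change in bond order at the transition state. Beside it, C1-C9 stands at 21% of its change in bond order, and C1-N6 stands at 15% of its change in bond order. The three forming and breaking bonds have made 35% of their change in bond order on average. The blind forecast that the transition state would be central does not hold: the saddle point is early.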